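Let us begin with what you can read straight off the drawing. Here is the methoxy member: `CO/[CH:3]=[CH:9]/[CH:7]=[CH2:1].c1cncc(C[CH:5]=[O:4])c1>>CO[C@H:3]1[CH:9]=[CH:7][CH2:1][O:4][C@@H:5]1Cc1cccnc1`. Its diene carries a methoxy group on the end carbon C3; along the chain come C9, then C7, then the unsubstituted methylene end C1. The aldehyde, `[O:4]=[CH:5]Cc1cccnc1`, has its pyridylmethyl group on the carbonyl carbon C5, which is doubly bonded to O4. In the hydrogen member the same aldehyde meets `[CH2:3]=[CH:9][CH:7]=[CH2:1]`, with hydrogen on C3.

What has been changed, and where does it sit? One group, and it stands directly on an atom that gains a bond. Two bonds form, C3-C5 and C1-O4, so a ring of six atoms closes. C5-O4, C3-C9 and C1-C7 drop to single bonds, and C9-C7 rises to a double bond.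

What would you guess from these structures alone? The forecaster reasoned that the methoxy lone pair would push electron density into the diene. The forecaster argued that this diene would then be a much better match for the carbon-oxygen double bond than the plain one. The forecaster expected the methoxy member to have the lower barrier, and it guessed a figure for the gap.

Unless something else is named, an energy here is an electronic energy at ωB97M-V/def2-TZVP on geometries from B3LYP-D3(BJ)/def2-SVP in the gas phase and a barrier is counted from the separated molecules. On the direction of the effect, the blind forecast that the methoxy member would have the lower barrier does not hold: the barrier in electronic energy above the separated molecules at ωB97M-V/def2-TZVP//B3LYP-D3(BJ)/def2-SVP in the gas phase for the methoxy member, 27.6 kcal/mol, is higher than that for the hydrogen member, 24.5 kcal/mol. The blind forecast of 4.0 kcal/mol for the gap by which the methoxy member would lie below the other, both barriers taken in electronic energy above the separated molecules at ωB97M-V/def2-TZVP//B3LYP-D3(BJ)/def2-SVP in the gas phase, came out 7.1 kcal/mol too large. Side by side, the barrier in electronic energy above the separated molecules at ωB97M-V/def2-TZVP//B3LYP-D3(BJ)/def2-SVP in the gas phase of the methoxy member lies 3.1 kcal/mol above that of the hydrogen member.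

Now open the two transition states. Bond orders are Wiberg bond orders in the IAO basis, at B3LYP-D3(BJ)/def2-SVP. The group stands on C3. The bond to look at next is C3-C5. The two members are about the same in the C3-C5 distance and the mean share of their change in bond order that the two forming bonds have made, all at the transition state. Where, then, do the two members part? Take the bond at the opposite diene end, C1-O4: C1-O4 at the transition state of the hydrogen member, 2.05 Å, is longer than that bond at the transition state of the methoxy member, 1.95 Å. How evenly do the two forming bonds change? The synchronicity at the transition state of the hydrogen member, 0.86, is smaller than that at the transition state of the methoxy member, 0.96. As for the place on the path, the transition state is central in both members. And where does the step end? The reaction energy in electronic energy between the separate, relaxed molecules of the two sides at ωB97M-V/def2-TZVP//B3LYP-D3(BJ)/def2-SVP in the gas phase for the methoxy member, -24.0 kcal/mol, is higher than that for the hydrogen member, -28.8 kcal/mol. You also have a second pair of barriers to set beside the first: the barrier in electronic energy above the separated molecules at B3LYP-D3(BJ)/def2-SVP in the gas phase for the hydrogen member, 18.6 kcal/mol, is lower than that for the methoxy member, 21.4 kcal/mol.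

And the C1-O4 distance at the transition state, does it go with the barrier?

In this pair the lower barrier in electronic energy above the separated molecules at ωB97M-V/def2-TZVP//B3LYP-D3(BJ)/def2-SVP in the gas phase goes with the longer C1-O4 distance at the transition state.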